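`O=[C:7]1[CH2:6][C:9](C2CCC2)=[C:2](Cl)[CH2:1][O:4]1>>O=[C:7]=[O:4].Cl[C:2]([C:9](C1CCC1)=[CH2:6])=[CH2:1]`

`CO[C:9]1=[C:2](Cl)[CH2:1][O:4][C:7](=O)[CH2:6]1>>CO[C:9]([C:2](Cl)=[CH2:1])=[CH2:6].O=[C:7]=[O:4]`

One class holds both reactions shown: taken from left to right as drawn, either one is a retro-hetero-Diels-Alder loss of carbon dioxide from a 3,6-dihydro-2-pyranone to a diene.

The cyclobutyl member has a cyclobutyl ring on C9 where the methoxy member has a methoxy group, and that is the one change between the two structures. The left-hand side of each reaction is a single molecule, a ring of six atoms containing an ester group and a carbon-carbon double bond that bears the chlorine. The right-hand side is two molecules, carbon dioxide and an open-chain diene.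

In both members C6-C7 breaks and C1-O4 breaks. O4-C7 rises to a double bond, which gives carbon dioxide. C6-C9 rises to a double bond, C2-C1 rises to a double bond, and C9-C2 drops to a single bond, which gives the diene with methylene ends at C6 and C1.

The changed group is bonded to C9 on both sides. On the left-hand side C9 is next to C6, one end of the broken bond C6-C7, and is double-bonded to C2. On the right-hand side C9 is double-bonded to C6 and singly bonded to C2. The cyclobutyl member's group is joined to C9 through a ring carbon, the methoxy member's through its oxygen.

The same structures, those optimised at B3LYP-D3(BJ)/def2-SVP, are used at both levels; a reaction energy is, for both members, the difference between the separate, relaxed molecules of the two sides, left-hand side subtracted from right-hand side; gas phase and electronic energy are common to the four reaction energies; two reaction energies within 1.0 kcal/mol of each other are too close to call; otherwise the more negative one is named as the lower.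

At B3LYP/def2-SVP the cyclobutyl member shows a reaction energy of 0.0 kcal/mol, the methoxy member one of -5.8 kcal/mol, so that the methoxy member lies 5.8 kcal/mol lower.

The cyclobutyl member has a reaction energy of 3.9 kcal/mol at B3LYP-D3(BJ)/def2-SVP, the methoxy member one of -1.4 kcal/mol: the methoxy member is lower in reaction energy by 5.3 kcal/mol.

The methoxy member's reaction energy less the cyclobutyl member's equals the energy of an exchange on paper, in which the methoxy member's reaction runs forwards and the cyclobutyl member's backwards.

On going from B3LYP/def2-SVP to B3LYP-D3(BJ)/def2-SVP the reaction energy of the cyclobutyl member shifts by +3.9 kcal/mol, the one of the methoxy member by +4.4 kcal/mol; with its sign, the difference is -5.8 kcal/mol before and -5.3 kcal/mol after the change, 0.5 kcal/mol apart.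

For 387 pairs from 306 reactions of the class, one reaction energy shifts by 4.5 kcal/mol and a pair's difference by 0.4 kcal/mol (median sizes); in eight pairs out of ten the difference changes by 0.9 kcal/mol at most; ranking is possible at B3LYP/def2-SVP for 276 pairs: at B3LYP-D3(BJ)/def2-SVP the ranking comes out the same in 258, opposite in none, too close to call in 18; this pair is part of that count.

If the pair is a new one of this class, estimate the difference at B3LYP-D3(BJ)/def2-SVP by the one at B3LYP/def2-SVP; eight times out of ten the two lie within 0.9 kcal/mol; in 258 of the 276 ranked pairs the lower member stays the same; the 0.4 kcal/mol of a difference compares with 4.5 kcal/mol for a reaction energy on its own: at least double; whether either level is right in itself, these counts do not say.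

In this pair the difference changes by 0.5 kcal/mol, within the rule's 0.9 kcal/mol; the methoxy member stays the lower member, at B3LYP/def2-SVP and at B3LYP-D3(BJ)/def2-SVP.

How often such an estimate holds was counted on some computed cases of the class; for further cases it may hold less often.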